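`COc1ccc([Se:5]C)cc1.C[C:9](=[O:6])[O:3][OH:7]`

What can be known before any calculation? Se5 carries a methyl group and an aryl ring with a methoxy group para to it. O7 ends the peroxide chain: it bears H7 and is bonded to O3, and O3 is bonded to C9, which also carries O6 and a methyl group. The reaction as drawn is `COc1ccc([Se:5]C)cc1.C[C:9](=[O:6])[O:3][OH:7]>>COc1ccc([Se@@:5](C)=[O:7])cc1.C[C:9]([OH:6])=[O:3]`. The step drawn here, read from left to right, is an oxidation of a selenide to the selenoxide by a peracid. The drawing fixes which bonds change: Se5-O7 and H7-O6 form, while O7-H7 and O7-O3 break. O3-C9 rises to a double bond and C9-O6 drops to a single bond.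

What could the structures alone suggest about the energies? The forecaster pictured Se5 attacking O7 in one cyclic transition state, with H7 passing to O6. The forecaster reasoned that selenium would be a strong nucleophile and that the para methoxy group would raise its lone pair. The acetyl group was thought to make O7 strongly electrophilic. The forecaster expected an easy reaction. The forecaster argued that a weak oxygen-oxygen bond would give way to a strong selenium-oxygen bond; it concluded that the step would be strongly downhill.

A barrier needs a definition before it means anything: the level is ωB97M-V/def2-TZVP//B3LYP-D3(BJ)/def2-SVP in the gas phase and the energies are given in electronic energy, unless something else is named; a barrier is counted from the separated molecules. On that convention the calculation finds a barrier of 11.9 kcal/mol in electronic energy above the separated molecules at ωB97M-V/def2-TZVP//B3LYP-D3(BJ)/def2-SVP in the gas phase. The blind forecast of 9.0 kcal/mol for the barrier in electronic energy above the separated molecules at ωB97M-V/def2-TZVP//B3LYP-D3(BJ)/def2-SVP in the gas phase came out 2.9 kcal/mol too low.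

Does zero-point energy matter? Once it is included, the step has a barrier of 11.4 kcal/mol in electronic energy with zero-point energy above the separated molecules at ωB97M-V/def2-TZVP//B3LYP-D3(BJ)/def2-SVP in the gas phase. Going from electronic energy to electronic energy with zero-point energy at B3LYP-D3(BJ)/def2-SVP in the gas phase moves the barrier, counted from the separated molecules, by 0.5 kcal/mol, which counts as about the same.

What about heat? The next term is the heat taken up at constant pressure in passing from the starting molecules to the saddle point. Here the step shows a barrier of 11.7 kcal/mol in enthalpy above the separated molecules at ωB97M-V/def2-TZVP//B3LYP-D3(BJ)/def2-SVP in the gas phase. Going from electronic energy to enthalpy at B3LYP-D3(BJ)/def2-SVP in the gas phase moves the barrier, counted from the separated molecules, by 0.2 kcal/mol, which counts as about the same.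

And free energy? Going from electronic energy to free energy (harmonic, 1 atm) at B3LYP-D3(BJ)/def2-SVP in the gas phase raises the barrier, counted from the separated molecules, by 10.5 kcal/mol. The resulting figure is a barrier of 22.4 kcal/mol in free energy (harmonic, 1 atm) above the separated molecules at ωB97M-V/def2-TZVP//B3LYP-D3(BJ)/def2-SVP in the gas phase.

Does the treatment of the low modes matter? The calculation now yields a barrier of 24.0 kcal/mol in free energy (low modes after Grimme, 1 atm) above the separated molecules at ωB97M-V/def2-TZVP//B3LYP-D3(BJ)/def2-SVP in the gas phase.

One choice remains, the standard state. The harmonic treatment then yields a barrier of 20.5 kcal/mol in free energy (harmonic, 1 M) above the separated molecules at ωB97M-V/def2-TZVP//B3LYP-D3(BJ)/def2-SVP in the gas phase. The treatment after Grimme yields a barrier of 22.1 kcal/mol in free energy (low modes after Grimme, 1 M) above the separated molecules at ωB97M-V/def2-TZVP//B3LYP-D3(BJ)/def2-SVP in the gas phase.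

Where does the step lead? The molecules show a -31.5 kcal/mol reaction energy in electronic energy between the separate, relaxed molecules of the two sides at ωB97M-V/def2-TZVP//B3LYP-D3(BJ)/def2-SVP in the gas phase. The blind forecast of -52.0 kcal/mol for the reaction energy in electronic energy between the separate, relaxed molecules of the two sides at ωB97M-V/def2-TZVP//B3LYP-D3(BJ)/def2-SVP in the gas phase came out 20.5 kcal/mol too low. The path has a -40.0 kcal/mol reaction energy in electronic energy between the minima at the two ends of the path at ωB97M-V/def2-TZVP//B3LYP-D3(BJ)/def2-SVP in the gas phase. The geometry method gives a -36.6 kcal/mol reaction energy in electronic energy between the minima at the two ends of the path at B3LYP-D3(BJ)/def2-SVP in the gas phase.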